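`CO[B:8](OC)[CH2:3][C:1](C(F)F)=[O:9]`

A boron atom, B8, carrying two methoxy groups sits on the methylene carbon C3, and next to C3 stands the carbonyl carbon C1, which carries a difluoromethyl group and the carbonyl oxygen O9: `CO[B:8](OC)[CH2:3][C:1](C(F)F)=[O:9]>>CO[B:8](OC)[O:9][C:1](C(F)F)=[CH2:3]`. The step drawn here, read from left to right, is a 1,3-shift of boron from carbon to oxygen in an alpha-boryl ketone. The reactant is a single neutral molecule with no formal charge on any atom. Its chain runs from B8 through C3 and C1 to O9, so the reacting atoms form an unbroken row of four, with boron at one end and oxygen at the other. B8 has three neighbours as drawn: C3 and the oxygen atoms of the two methoxy groups. C3 has four: B8, C1 and two hydrogen atoms. C1 has three: C3, O9 and the difluoromethyl carbon, which bears two fluorine atoms and one hydrogen atom. O9 has a single neighbour, C1, joined to it by a double bond. Four bonds change in the step. The B8-O9 bond forms and the B8-C3 bond breaks, so boron exchanges a carbon neighbour for an oxygen neighbour. The C3-C1 bond rises to a double bond, and the C1-O9 bond drops to a single bond. No bond to hydrogen or fluorine is among these four, and both methoxy groups stay on B8 while the difluoromethyl group stays on C1. The product bears three oxygen atoms on B8, with O9 now bridging B8 and C1, and has a methylene end, C3, doubly bonded to C1. Geometries from B3LYP-D3(BJ)/def2-SVP; on them electronic energies in the gas phase, barriers from the reactant at its lowest located minimum. At B3LYP-D3(BJ)/def2-SVP this step's barrier is 32.1 kcal/mol, at B3LYP-D3(BJ)/def2-TZVP 33.1 kcal/mol: a move by +1.0 kcal/mol. Among the 64 steps of its class computed alike the median move is +1.4 kcal/mol; between +0.7 kcal/mol and +1.7 kcal/mol lie eight of ten: this step lies inside that span. In eight of ten or more of these steps the class's median, added to the barrier at B3LYP-D3(BJ)/def2-SVP, gave the barrier at B3LYP-D3(BJ)/def2-TZVP to within 0.7 kcal/mol: on a next step of the class computed alike allow for that much. For this step the sum is 33.5 kcal/mol and the barrier at B3LYP-D3(BJ)/def2-TZVP 33.1 kcal/mol: 0.4 kcal/mol apart, within the allowance; with nothing added the two barriers lie 1.0 kcal/mol apart; this step is one of the 64 steps counted.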